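In `COC/[CH:3]=[CH:5]/[C:7](=O)OC` the carbon C3 carries a methoxymethyl group, while C7 carries a carbonyl oxygen and a methoxy group. The double bond C3-C5 joins these two ends of the chain. In `C=C[O-:2]` the formal negative charge stands on O2, and O2 is bonded to a vinyl group.

The step as drawn is `C=C[O-:2].COC/[CH:3]=[CH:5]/[C:7](=O)OC>>C=C[O:2][C@@H:3](COC)/[CH:5]=[C:7](\[O-])OC`. O2-C3 forms as a new bond, C3-C5 and the carbonyl bond at C7 each drop to a single bond and C5-C7 rises to a double bond. The formal negative charge of the product stands on the oxygen attached to C7, and C3 bears O2, the methoxymethyl group and a hydrogen. As drawn, from left to right, this step is a conjugate addition to an unsaturated carbonyl compound.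

What the structures promise can be told as a blind forecaster read them. The forecaster reasoned that the oxygen of the enolate would be a weak nucleophile. It reasoned that the charge spread over two atoms would be given up on attack. It expected some extra cost from the methoxymethyl group at the carbon under attack. The forecaster expected a barrier typical of a charged nucleophile adding to a substituted alkene. The forecaster argued that the new carbon-oxygen bond would roughly pay for the lost pi bond between the carbons. It thought that an ester enolate would be a less comfortable home for the anion than the starting enolate. It assumed that the medium would treat both anions alike. It concluded that the step should lie uphill in electronic energy.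

Before any value can be weighed, the convention must be fixed: unless something else is named, an energy here is an electronic energy at ωB97M-V/def2-TZVP on geometries from B3LYP-D3(BJ)/ma-def2-SVP (with p functions on hydrogen) in a conductor-like polarizable continuum model of dimethyl sulfoxide and a barrier is counted from the separated molecules; the geometries were optimised in that medium too. The calculation finds a barrier of 5.5 kcal/mol above the separated molecules, in electronic energy at ωB97M-V/def2-TZVP//B3LYP-D3(BJ)/ma-def2-SVP (with p functions on hydrogen) in a conductor-like polarizable continuum model of dimethyl sulfoxide. Concerning the height of this saddle point, the blind forecast of 15.0 kcal/mol for the barrier in electronic energy above the separated molecules at ωB97M-V/def2-TZVP//B3LYP-D3(BJ)/ma-def2-SVP (with p functions on hydrogen) in a conductor-like polarizable continuum model of dimethyl sulfoxide lies 9.5 kcal/mol over the calculated value.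

Which value deserves the name of the barrier depends on what is counted, and the first question is the kind of energy. Vibrations enter first, through a barrier of 7.0 kcal/mol above the separated molecules, in electronic energy with zero-point energy at ωB97M-V/def2-TZVP//B3LYP-D3(BJ)/ma-def2-SVP (with p functions on hydrogen) in a conductor-like polarizable continuum model of dimethyl sulfoxide. Thermal terms then bring a barrier of 6.5 kcal/mol above the separated molecules, in enthalpy at ωB97M-V/def2-TZVP//B3LYP-D3(BJ)/ma-def2-SVP (with p functions on hydrogen) in a conductor-like polarizable continuum model of dimethyl sulfoxide. The harmonic thermochemistry arrives at a barrier of 18.6 kcal/mol above the separated molecules, in free energy (harmonic, 1 atm) at ωB97M-V/def2-TZVP//B3LYP-D3(BJ)/ma-def2-SVP (with p functions on hydrogen) in a conductor-like polarizable continuum model of dimethyl sulfoxide.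

The treatment of low modes after Grimme gives each vibration an entropy between that of a harmonic oscillator and that of a free rotor, the closer to the rotor the softer the vibration, while zero-point energy and enthalpy stay harmonic. With this treatment the saddle point stands at a barrier of 19.4 kcal/mol above the separated molecules, in free energy (low modes after Grimme, 1 atm) at ωB97M-V/def2-TZVP//B3LYP-D3(BJ)/ma-def2-SVP (with p functions on hydrogen) in a conductor-like polarizable continuum model of dimethyl sulfoxide.

The standard state is the last variable. In the harmonic treatment its change brings a barrier of 16.7 kcal/mol above the separated molecules, in free energy (harmonic, 1 M) at ωB97M-V/def2-TZVP//B3LYP-D3(BJ)/ma-def2-SVP (with p functions on hydrogen) in a conductor-like polarizable continuum model of dimethyl sulfoxide. With low modes after Grimme the same change brings a barrier of 17.5 kcal/mol above the separated molecules, in free energy (low modes after Grimme, 1 M) at ωB97M-V/def2-TZVP//B3LYP-D3(BJ)/ma-def2-SVP (with p functions on hydrogen) in a conductor-like polarizable continuum model of dimethyl sulfoxide.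

Every value so far has the separated molecules as its zero. The other starting point is the complex of the two partners, the minimum at the reactant end of the path. This second zero yields a barrier of 7.4 kcal/mol above the complex of the two partners, in electronic energy at ωB97M-V/def2-TZVP//B3LYP-D3(BJ)/ma-def2-SVP (with p functions on hydrogen) in a conductor-like polarizable continuum model of dimethyl sulfoxide. The corresponding low-mode value is a barrier of 9.8 kcal/mol above the complex of the two partners, in free energy (low modes after Grimme, 1 M) at ωB97M-V/def2-TZVP//B3LYP-D3(BJ)/ma-def2-SVP (with p functions on hydrogen) in a conductor-like polarizable continuum model of dimethyl sulfoxide. Counted from the complex of the two partners the barrier in electronic energy at B3LYP-D3(BJ)/ma-def2-SVP (with p functions on hydrogen) in a conductor-like polarizable continuum model of dimethyl sulfoxide is 1.3 kcal/mol higher than counted from the separated molecules. Keep basis-set superposition in mind: with a double-zeta basis, partners that sit close use each other's basis functions, so the complex and the saddle point both come out a few kcal/mol too low relative to the separated molecules.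

There remains the place where the step leads. The path ends at a reaction energy of 3.9 kcal/mol between the minima at the two ends of the path, in electronic energy at ωB97M-V/def2-TZVP//B3LYP-D3(BJ)/ma-def2-SVP (with p functions on hydrogen) in a conductor-like polarizable continuum model of dimethyl sulfoxide. The geometry level has a reaction energy of 6.7 kcal/mol between the minima at the two ends of the path, in electronic energy at B3LYP-D3(BJ)/ma-def2-SVP (with p functions on hydrogen) in a conductor-like polarizable continuum model of dimethyl sulfoxide. The calculation also holds a reaction energy of 0.8 kcal/mol between the separate, relaxed molecules of the two sides, in electronic energy at ωB97M-V/def2-TZVP//B3LYP-D3(BJ)/ma-def2-SVP (with p functions on hydrogen) in a conductor-like polarizable continuum model of dimethyl sulfoxide. The blind forecast of 4.0 kcal/mol for the reaction energy in electronic energy between the separate, relaxed molecules of the two sides at ωB97M-V/def2-TZVP//B3LYP-D3(BJ)/ma-def2-SVP (with p functions on hydrogen) in a conductor-like polarizable continuum model of dimethyl sulfoxide lies 3.2 kcal/mol over the calculated value.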